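`C[Si](C)(C)Oc1cc[c:5]([N:2]=[N+:6]=[N-:4])[n:1]c1`

How much does it cost to bring the ring nitrogen N1 onto the end of its own neighbouring azide, N4? Let us put the step on the board: `C[Si](C)(C)Oc1cc[c:5]([N:2]=[N+:6]=[N-:4])[n:1]c1>>C[Si](C)(C)Oc1cc[c:5]2[n:2][n:6][n:4][n:1]2c1`. The step drawn here, read from left to right, is an azide-tetrazole ring closure.

We start with what the drawing tells us. The left side has a six-membered ring with one ring nitrogen, N1. C5 stands next to N1 and carries the azide. The chain runs from C5 through N2 to N6, which bears a formal plus charge, and ends at N4, which bears a formal minus charge. The trimethylsilyloxy group stands on the ring carbon across from C5, away from the reacting atoms. In the product, a five-membered ring is fused to the six-membered one. Its atoms are C5, N2, N6, N4 and N1. One bond forms, N1-N4, and no bond breaks.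

That leaves us with open questions. How close do N1 and N4 come at the saddle point? How far has the new bond come there? What happens meanwhile along the chain, at C5-N2 and N6-N4? And how is charge placed on the two ends of the new bond?

Let us take the distance. The optimised structure has an N1-N4 distance of 1.97 Å at the transition state, and the path ends with an N1-N4 distance of 1.35 Å at the product end of the path.

Now we turn to the bonding. The bond orders are of Wiberg's kind, in the IAO basis and the charges are IAO charges, at B3LYP-D3(BJ)/def2-SVP. The new bond shows a bond order of 0.46 for N1-N4 at the transition state. In the calculation, N1-N4 stands at 37% of its change in bond order. Along the chain we read a bond order of 1.16 for C5-N2 and a bond order of 2.06 for N6-N4.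

For the charge, we set the two ends side by side. The path starts with a charge of -0.30 e on N1 at the reactant end of the path and a charge of -0.15 e on N4. Next to these we write a charge of -0.17 e on N1 at the transition state and a charge of -0.09 e on N4.

Where does this point lie between the two ends of the step? The transition state is early, and the path has a single stage.

We can now return to our opening question, the cost. Energies are given in enthalpy at M06-2X/def2-TZVP//B3LYP-D3(BJ)/def2-SVP in the gas phase, unless something else is named, and a barrier is counted from the reactant at its lowest located minimum. The calculation gives a 22.8 kcal/mol barrier in enthalpy above the reactant at its lowest located minimum at M06-2X/def2-TZVP//B3LYP-D3(BJ)/def2-SVP in the gas phase. And where does the step end? For the two sides we find a -1.8 kcal/mol reaction energy in enthalpy between the separate, relaxed molecules of the two sides at M06-2X/def2-TZVP//B3LYP-D3(BJ)/def2-SVP in the gas phase.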